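The reaction as drawn is `C/[N+:8]([O-:4])=[CH:1]/c1cccs1.[CH2:9]=[S:6]>>C[N:8]1[O:4][CH2:9][S:6][C@H:1]1c1cccs1`. C1 carries one hydrogen and a thiophene ring, joined through the ring carbon next to the ring sulfur, and it is double-bonded to N8. N8 bears a methyl group and O4; the formal positive charge stands on N8 and the formal negative charge on O4. In the other partner, C9 is a methylene end, double-bonded to S6, and carries no further group. As drawn, from left to right, this step is a 1,3-dipolar cycloaddition of a nitrone to a thiocarbonyl group. The bonds C1-S6 and O4-C9 form. C1-N8 drops to a single bond, and so does S6-C9. The new ring of the product has five members: two carbons, a sulfur, an oxygen and a nitrogen.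

How high is the saddle point on the way to this ring? Which number does the barrier take as each kind of energy replaces the one before it? And what energy separates the two ends of the path?

The setting, unless another is named: electronic energy, ωB97M-V/def2-TZVP//B3LYP-D3(BJ)/def2-SVP, the gas phase, with a barrier measured from the complex of the two partners. For the bare electronic energy, the calculation finds a 4.6 kcal/mol barrier at ωB97M-V/def2-TZVP//B3LYP-D3(BJ)/def2-SVP in the gas phase, in electronic energy, above the complex of the two partners. The next kind of energy brings in the vibrations at their zero point, and the computed saddle point then stands at a 5.3 kcal/mol barrier at ωB97M-V/def2-TZVP//B3LYP-D3(BJ)/def2-SVP in the gas phase, in electronic energy with zero-point energy, above the complex of the two partners. The barrier, counted from the complex of the two partners, moves by 0.7 kcal/mol when electronic energy with zero-point energy takes the place of electronic energy at B3LYP-D3(BJ)/def2-SVP in the gas phase: the two values count as about the same. Enthalpy is the next kind, and the step has a 4.3 kcal/mol barrier at ωB97M-V/def2-TZVP//B3LYP-D3(BJ)/def2-SVP in the gas phase, in enthalpy, above the complex of the two partners. The barrier, counted from the complex of the two partners, moves by 0.3 kcal/mol when enthalpy takes the place of electronic energy at B3LYP-D3(BJ)/def2-SVP in the gas phase: the two values count as about the same. The free energy comes next, and for it the step has a 6.8 kcal/mol barrier at ωB97M-V/def2-TZVP//B3LYP-D3(BJ)/def2-SVP in the gas phase, in free energy (harmonic, 1 atm), above the complex of the two partners. The barrier, counted from the complex of the two partners, rises by 2.2 kcal/mol when free energy (harmonic, 1 atm) takes the place of electronic energy at B3LYP-D3(BJ)/def2-SVP in the gas phase.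

The treatment of low modes after Grimme gives each vibration an entropy between that of a harmonic oscillator and that of a free rotor, the softer the vibration the closer to the rotor, while zero-point energy and enthalpy stay harmonic. With this treatment the step has a 6.4 kcal/mol barrier at ωB97M-V/def2-TZVP//B3LYP-D3(BJ)/def2-SVP in the gas phase, in free energy (low modes after Grimme, 1 atm), above the complex of the two partners. The barrier, counted from the complex of the two partners, rises by 1.8 kcal/mol when free energy (low modes after Grimme, 1 atm) takes the place of electronic energy at B3LYP-D3(BJ)/def2-SVP in the gas phase. The standard state remains as the last choice. Here the two free energies appear as a 6.8 kcal/mol barrier at ωB97M-V/def2-TZVP//B3LYP-D3(BJ)/def2-SVP in the gas phase, in free energy (harmonic, 1 M), above the complex of the two partners and a 6.4 kcal/mol barrier at ωB97M-V/def2-TZVP//B3LYP-D3(BJ)/def2-SVP in the gas phase, in free energy (low modes after Grimme, 1 M), above the complex of the two partners.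

The path ends at the five-membered ring. The calculation gives a -20.4 kcal/mol reaction energy at ωB97M-V/def2-TZVP//B3LYP-D3(BJ)/def2-SVP in the gas phase, in electronic energy, between the minima at the two ends of the path. The geometry method gives a -11.5 kcal/mol reaction energy at B3LYP-D3(BJ)/def2-SVP in the gas phase, in electronic energy, between the minima at the two ends of the path.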